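`F/[CH:6]=[CH:7]/[CH:9]=[CH2:5].C1CC1[CH:4]=[O:3]>>F[C@H:6]1[CH:7]=[CH:9][CH2:5][C@H:4](C2CC2)[O:3]1`

`F/[CH:6]=[CH:7]/[CH:9]=[CH2:5].CC(C)[CH:4]=[O:3]>>CC(C)[C@@H:4]1[CH2:5][CH:9]=[CH:7][C@@H:6](F)[O:3]1`

Taken from left to right as drawn, the one reaction is a hetero-Diels-Alder reaction of a diene with a heterodienophile and so is the other.

A single group separates the cyclopropyl member from the isopropyl member: the substituent on C4 is a cyclopropyl group in the one and an isopropyl group in the other. On the left-hand side of each reaction stand two molecules. The diene is the same in both members, a chain of four carbons running C5, C9, C7, C6, with double bonds C5-C9 and C7-C6 and a fluorine atom on C6. The other molecule is an aldehyde, with its carbon-oxygen double bond C4-O3 and the changed group on C4. On the right-hand side of each reaction stands one molecule, a six-membered ring of O3, C4, C5, C9, C7 and C6. Two bonds form in both members: C5-C4 and C6-O3 are new bonds of the ring. C5-C9, C7-C6 and C4-O3 each drop to a single bond, so that the double bonds of the left-hand side are gone, and C9-C7 rises to a double bond. The changed group stands on C4 on both sides: on the left-hand side on the aldehyde carbon, on the right-hand side on the ring carbon bonded to O3 and C5. It sits on an atom whose bonds change.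

The four numbers rest on the structures optimised at B3LYP-D3(BJ)/def2-SVP, on which the harmonic frequencies are computed at the same level; lower means further towards the negative; at 1.0 kcal/mol or less apart, two reaction energies are too close to call; one definition serves both members: right-hand side less left-hand side, taken between the separate, relaxed molecules of the two sides; the reaction energies compared come from the single level B3LYP-D3(BJ)/def2-SVP, for the gas phase; the conditions behind a free energy are an ideal gas at 1 atm for each molecule, and 298.15 K; a product that is one molecule has less free motion than the two reactants had, and only the free energy counts that loss of entropy. The reaction energies in electronic energy are -31.6 kcal/mol (the cyclopropyl member) and -34.0 kcal/mol (the isopropyl member); the isopropyl member's reaction energy is the lower of the two, by 2.4 kcal/mol. In free energy, -12.4 kcal/mol is computed as the reaction energy of the cyclopropyl member, -14.5 kcal/mol as that of the isopropyl member, so that the isopropyl member lies 2.1 kcal/mol lower. The difference, the isopropyl member's reaction energy less the cyclopropyl member's, is what a formal exchange would cost or give: the isopropyl member's reaction forwards together with the cyclopropyl member's backwards. From electronic energy to free energy, +19.2 kcal/mol is the shift of the cyclopropyl member's reaction energy and +19.5 kcal/mol that of the isopropyl member's; with its sign, the difference is -2.4 kcal/mol before and -2.1 kcal/mol after the change, 0.3 kcal/mol apart. The count for this class covers 479 pairs built from 470 reactions: a reaction energy shifts by 18.9 kcal/mol in the median, a difference by 0.3 kcal/mol (sizes only); eight in ten differences change by 0.7 kcal/mol at most; a lower member can be named in electronic energy in 337 pairs: in free energy the same member is lower in 317, the other in none, and the call is too close in 20; this pair was itself counted. For a pair of the class that was not counted, the difference in electronic energy serves as the estimate in free energy, to within 0.7 kcal/mol eight times out of ten; the ranking is kept in 317 of 337 ranked pairs; the 0.3 kcal/mol of a difference compares with 18.9 kcal/mol for a reaction energy on its own: at least double; agreement between the two settings is counted; the accuracy of the harmonic treatment is a separate matter. Held against that rule, this pair's difference changes by 0.3 kcal/mol, within the rule's 0.7 kcal/mol; in electronic energy as in free energy, the lower reaction energy belongs to the isopropyl member.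

How often such an estimate holds was counted on some computed cases of the class; for further cases it may hold less often.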